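A dimethylboryl group and an aryl ring stand on neighbouring carbons of a five-membered ring: `C[B:2](C)[C@H:7]1[CH:5]=[CH:6][CH:1]=[C:9]1c1cccc(C#N)c1>>C[B:2](C)[C@@H:5]1[CH:7]=[C:9](c2cccc(C#N)c2)[CH:1]=[CH:6]1`. The step drawn here, read from left to right, is a [1,5]-sigmatropic shift of a boryl group around a cyclopentadiene ring.

What does each ring atom carry in the reactant? C7 is the one saturated ring carbon. It bears the boron atom B2, with its two methyl groups, and one hydrogen. Its ring neighbours are C5 and C9. C9 has no hydrogen and carries the aryl ring, a phenyl ring with a cyano group meta to the bond to C9. C5, C6 and C1 each bear one hydrogen, and the two ring double bonds are C5-C6 and C1-C9.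

Which bonds to boron change? B2-C7 breaks and B2-C5 forms. C7 and C5 are directly bonded to each other, and that bond stays in place. The two methyl groups stay on B2.

What happens to the bonds of the ring? C5-C6 drops to a single bond, and C1-C9 drops to a single bond. C7-C9 rises to a double bond, and C6-C1 rises to a double bond. The ring keeps its five atoms. Neither the aryl ring nor its cyano group takes part in any bond change as drawn.

What is new in the product, `C[B:2](C)[C@H:5]1[CH:6]=[CH:1][C:9](c2cccc(C#N)c2)=[CH:7]1`? Its saturated ring carbon is C5, which bears B2 and one hydrogen. C7 keeps its hydrogen and now stands between C5 and C9 as a doubly bonded ring carbon, so the aryl-bearing carbon is no longer next to the carbon with boron.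

The geometries come from B3LYP-D3(BJ)/def2-SVP; the barriers, electronic energies in the gas phase, count from the reactant at its lowest located minimum. 3.4 kcal/mol at M06-2X/def2-TZVP, 4.1 kcal/mol at ωB97M-V/def2-TZVP: this step's barrier moves by +0.7 kcal/mol between the two. The class's own record, 38 steps computed alike: a median move of +0.7 kcal/mol, eight of ten from 0.0 kcal/mol to +0.9 kcal/mol: this step lies inside that span. The barrier at M06-2X/def2-TZVP with the class's median added came within 0.7 kcal/mol of the barrier at ωB97M-V/def2-TZVP in eight of ten or more of these steps: allow for as much on a next step of the class. For this step too the sum came within the allowance: 4.1 kcal/mol, 0.0 kcal/mol from its barrier at ωB97M-V/def2-TZVP; without the median added the miss is 0.7 kcal/mol; this step is itself among the 38 steps counted.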